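The forecaster could see the two drawn reactants, the drawn product, the list of bonds that change, and the level and medium of the calculation; it could see no energy, no length and no bond order. The reaction is `[H]/N=[CH:9]\[O:5]CO.[CH2:4]=[CH2:3]>>[H]/N=[CH:9]\[CH2:4][CH2:3][O:5]CO`, and partner A is `[H]/N=[CH:9]\[O:5]CO`, which bears O5 and C9, and partner B is `[CH2:4]=[CH2:3]`, which bears C3 and C4. Read off the structures, C9 is the imine carbon, joined to the nitrogen by a double bond and to the ether oxygen O5 by a single bond, and O5 carries a hydroxymethyl group on its other side. The two carbons of the alkene enter between C9 and O5. C4-C9 forms, C3-O5 forms, and C9-O5 breaks. C3-C4 drops to a single bond. The four reacting atoms C9, O5, C3 and C4 form a ring of four atoms at the transition state.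

From this picture the forecaster reasoned toward a barrier. It reasoned that a single bond adding across an alkene through a four-centre arrangement would be disfavoured by orbital topology. The forecaster thought that the nitrogen on C9 could support positive charge at that carbon as the oxygen leaves, and it thought that the oxygen could tolerate some negative charge. The forecaster argued that the alkene carries no group that could open a path through separated charges, so the change would have to be close to synchronous. A stretched carbon-oxygen bond was expected to find poor support for its charge separation in the gas phase. The forecaster concluded that the barrier should be very high for a step of the pericyclic look.

On the geometry, the forecaster pictured the breaking carbon-oxygen bond as clearly stretched at the saddle point, and it pictured the forming carbon-oxygen bond as somewhat longer still. The forecaster judged the forming and breaking bonds to be about equally advanced, and it judged the bond count of the two sides to be close to balanced. The transition state was therefore expected to lie centrally between reactants and product.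

The geometry comes before the energies. In the reactant the optimised structure has C9-O5 at 1.36 Å at the reactant end of the path, and at the saddle point the same bond stands as C9-O5 at 1.70 Å at the transition state. For this breaking bond, the forecast of 1.95 Å for C9-O5 was 0.25 Å too long. The new carbon-oxygen contact appears as C3-O5 at 1.93 Å, on its way to C3-O5 at 1.41 Å at the product end of the path. The blind forecast of 2.05 Å for C3-O5 at the transition state was 0.12 Å too long, which counts as a hit. The carbon-carbon contact shows C4-C9 at 1.91 Å.

How far have the bonds come at this point? A convention is needed here: the bond orders are of Wiberg's kind, in the IAO basis and the charges are IAO charges, at B3LYP-D3(BJ)/def2-SVP. By that count C4-C9 has covered 51% of the way to its product bond order at the transition state, C3-O5 has covered 40% of the way to its product bond order and C9-O5 has covered 45% of the way to its product bond order. The alkene bond keeps a bond order of 1.35 for C3-C4. Over the set, the three forming and breaking bonds have made 45% of their change in bond order on average, and along the path the bonds change in one stage. As to the place of the saddle point on the path, the blind forecast that the transition state would be central holds: this is a central transition state.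

What does it cost to reach this arrangement? For the energies, the level is M06-2X/def2-TZVP//B3LYP-D3(BJ)/def2-SVP in the gas phase and the energies are given in electronic energy, unless something else is named; a barrier is counted from the separated molecules. Split into the parts of the two molecules, the 44.4 kcal/mol of electronic energy to distort partner A, the 10.8 kcal/mol of electronic energy to distort partner B and the electronic interaction energy of 5.7 kcal/mol between them add up to the barrier of 60.9 kcal/mol in electronic energy above the separated molecules at B3LYP-D3(BJ)/def2-SVP in the gas phase. With the other functionals on the same geometries, the climb comes out as a 67.0 kcal/mol barrier in electronic energy above the separated molecules at ωB97M-V/def2-TZVP//B3LYP-D3(BJ)/def2-SVP in the gas phase. The reference value is a 68.9 kcal/mol barrier in electronic energy above the separated molecules at M06-2X/def2-TZVP//B3LYP-D3(BJ)/def2-SVP in the gas phase. Set against this number, the blind forecast of 58.0 kcal/mol for the barrier in electronic energy above the separated molecules at M06-2X/def2-TZVP//B3LYP-D3(BJ)/def2-SVP in the gas phase was 10.9 kcal/mol too low.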